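The question is how high the barrier of the step `CN1[CH2:1][C:9]([Si](C)(C)C)=[C:3](C)[CH2:5]1>>Cn1[cH:1][c:9]([Si](C)(C)C)[c:3](C)[cH:5]1.[H][H]` lies, and what that figure depends on.

The ring nitrogen carries a methyl group and is bonded to C1 and C5, which bear the departing hydrogens H1 and H5. C1 is joined to C9, which bears a trimethylsilyl group. C5 is joined to C3, which bears a methyl group. C9 and C3 share the ring double bond. As drawn, from left to right, this step is a loss of dihydrogen from a five-membered ring (a 1,4-elimination across the ring). H1-H5 forms, H1-C1 breaks and C5-H5 breaks. C1-C9 rises to a double bond, C3-C5 rises to a double bond and C9-C3 drops to a single bond.

The forecaster reasoned that the step traded the two broken bonds for the H1-H5 bond and a new pi bond in an aromatic ring. It expected that ring to help a great deal, though less in a five-membered ring with nitrogen than in a six-membered carbon ring. The forecaster mistakenly thought that the nitrogen lone pair already stabilised the reactant, where in fact the saturated C1 and C5 keep it out of conjugation with the ring double bond. It judged the methyl and trimethylsilyl groups to be spectators. The forecaster argued that electronic energy would make the loss of dihydrogen look less favourable than enthalpy, because the lost stretches carried more zero-point energy. The step should therefore come out uphill. For the barrier, the forecaster reasoned that two bonds would stretch at once while H1 and H5 approached each other across a rigid ring. It expected the nitrogen lone pair and the silyl group to weaken the H1-C1 bond slightly.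

How high is the barrier, then? What follows is electronic energy at ωB97M-V/def2-TZVP on geometries from B3LYP-D3(BJ)/def2-SVP in the gas phase wherever nothing else is named, with each barrier counted from the reactant at its lowest located minimum. For this saddle point the calculation finds a barrier in electronic energy above the reactant at its lowest located minimum at ωB97M-V/def2-TZVP//B3LYP-D3(BJ)/def2-SVP in the gas phase that comes to 47.0 kcal/mol. The blind forecast of 48.0 kcal/mol for the barrier in electronic energy above the reactant at its lowest located minimum at ωB97M-V/def2-TZVP//B3LYP-D3(BJ)/def2-SVP in the gas phase lies 1.0 kcal/mol over the calculated value and counts as a hit.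

The next question is the level of theory. With the saddle point and the minima on both sides kept as optimised at B3LYP-D3(BJ)/def2-SVP, the barrier in electronic energy above the reactant at its lowest located minimum in the gas phase comes to 44.8 kcal/mol at B3LYP-D3(BJ)/def2-SVP, 45.5 kcal/mol at B3LYP-D3(BJ)/def2-TZVP, 49.2 kcal/mol at M06-2X/6-31G(d) and 47.0 kcal/mol at ωB97M-V/def2-TZVP. Set against the level of the geometries, in electronic energy in the gas phase, the change from B3LYP-D3(BJ)/def2-SVP to B3LYP-D3(BJ)/def2-TZVP//B3LYP-D3(BJ)/def2-SVP moves the barrier, counted from the reactant at its lowest located minimum, by 0.7 kcal/mol, which counts as about the same. The second comparison concerns another functional and basis: in electronic energy in the gas phase, the change from B3LYP-D3(BJ)/def2-SVP to M06-2X/6-31G(d)//B3LYP-D3(BJ)/def2-SVP raises the barrier, counted from the reactant at its lowest located minimum, by 4.4 kcal/mol.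

Solvent comes last. Going from the gas phase to a conductor-like polarizable continuum model of acetonitrile at B3LYP-D3(BJ)/def2-SVP, in electronic energy, lowers the barrier, counted from the reactant at its lowest located minimum, by 1.2 kcal/mol. With the second model of that solvent, going from the gas phase to the SMD (solvation model based on density) continuum model of acetonitrile at B3LYP-D3(BJ)/def2-SVP, in electronic energy, moves the barrier, counted from the reactant at its lowest located minimum, by 1.0 kcal/mol, which counts as about the same. Turning to the other solvent, going from the gas phase to a conductor-like polarizable continuum model of toluene at B3LYP-D3(BJ)/def2-SVP, in electronic energy, moves the barrier, counted from the reactant at its lowest located minimum, by 0.6 kcal/mol, which counts as about the same. For its second model, going from the gas phase to the SMD (solvation model based on density) continuum model of toluene at B3LYP-D3(BJ)/def2-SVP, in electronic energy, moves the barrier, counted from the reactant at its lowest located minimum, by 0.3 kcal/mol, which counts as about the same.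

What remains is where the step leads. The path ends at a reaction energy in electronic energy between the minima at the two ends of the path at ωB97M-V/def2-TZVP//B3LYP-D3(BJ)/def2-SVP in the gas phase that comes to 3.9 kcal/mol. The same two minima show a reaction energy in electronic energy between the minima at the two ends of the path at B3LYP-D3(BJ)/def2-SVP in the gas phase that comes to 2.2 kcal/mol. The two sides also have a reaction energy in electronic energy between the separate, relaxed molecules of the two sides at ωB97M-V/def2-TZVP//B3LYP-D3(BJ)/def2-SVP in the gas phase that comes to 5.7 kcal/mol. The blind forecast of 8.0 kcal/mol for the reaction energy in electronic energy between the separate, relaxed molecules of the two sides at ωB97M-V/def2-TZVP//B3LYP-D3(BJ)/def2-SVP in the gas phase lies 2.3 kcal/mol over the calculated value.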